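Start with what sits on the reacting atoms in `[CH2:6]=[N+:5]=[N-:9].C[C:8]#[C:7]CC#N>>C[C:8]1=[C:7](CC#N)[CH2:6][N:5]=[N:9]1`: C8 carries a methyl group, C7 carries a methylene bearing a cyano group, and C6 is a plain methylene end joined to N5. Which bonds must form? C6-C7 and N9-C8 form, and a ring of five atoms closes. C6-N5 drops to a single bond. C7-C8 is drawn triple on the left and double on the right. The step drawn here, read from left to right, is a 1,3-dipolar cycloaddition of a diazo compound to an alkyne.

What would you expect from the structures alone? The forecaster reasoned that alkyl groups on both alkyne carbons would make attack by the dipole carbon somewhat harder than on a bare alkyne. It thought the cyano-bearing group would lower the alkyne's empty orbital a little. It judged that the electronic effects would roughly cancel. For the energy of the whole step, the forecaster reasoned that trading two pi bonds for two sigma bonds should be strongly exothermic. It thought the alkyl groups would trim that only slightly.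

So how high is the climb? Fix the convention now: unless something else is named, barriers are counted from the separated molecules and given in electronic energy, in the gas phase, at ωB97M-V/def2-TZVP//B3LYP-D3(BJ)/def2-SVP. The calculation gives a barrier of 16.8 kcal/mol at ωB97M-V/def2-TZVP//B3LYP-D3(BJ)/def2-SVP in the gas phase, in electronic energy, above the separated molecules. The blind forecast of 18.0 kcal/mol for the barrier in electronic energy above the separated molecules at ωB97M-V/def2-TZVP//B3LYP-D3(BJ)/def2-SVP in the gas phase proved 1.2 kcal/mol too high, which counts as a hit.

Now walk through the kinds of energy. Next in line comes a barrier of 18.6 kcal/mol at ωB97M-V/def2-TZVP//B3LYP-D3(BJ)/def2-SVP in the gas phase, in electronic energy with zero-point energy, above the separated molecules. Enthalpy brings a barrier of 17.6 kcal/mol at ωB97M-V/def2-TZVP//B3LYP-D3(BJ)/def2-SVP in the gas phase, in enthalpy, above the separated molecules. What is the free energy of activation? It is the gap between the transition state and the starting point that enters the rate constant of the step. Here you meet a barrier of 30.7 kcal/mol at ωB97M-V/def2-TZVP//B3LYP-D3(BJ)/def2-SVP in the gas phase, in free energy (harmonic, 1 atm), above the separated molecules. Grimme's treatment of the low modes brings a barrier of 30.5 kcal/mol at ωB97M-V/def2-TZVP//B3LYP-D3(BJ)/def2-SVP in the gas phase, in free energy (low modes after Grimme, 1 atm), above the separated molecules. Change the standard state and you read a barrier of 28.8 kcal/mol at ωB97M-V/def2-TZVP//B3LYP-D3(BJ)/def2-SVP in the gas phase, in free energy (harmonic, 1 M), above the separated molecules. With Grimme's low modes, that standard state brings a barrier of 28.6 kcal/mol at ωB97M-V/def2-TZVP//B3LYP-D3(BJ)/def2-SVP in the gas phase, in free energy (low modes after Grimme, 1 M), above the separated molecules.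

From where do you count? Take a second zero and you find a barrier of 20.9 kcal/mol at ωB97M-V/def2-TZVP//B3LYP-D3(BJ)/def2-SVP in the gas phase, in electronic energy, above the complex of the two partners. From the same zero, the standard-state free energy stands at a barrier of 25.5 kcal/mol at ωB97M-V/def2-TZVP//B3LYP-D3(BJ)/def2-SVP in the gas phase, in free energy (harmonic, 1 M), above the complex of the two partners.

How far apart do the two zeros lie? Counted from the complex of the two partners the barrier in electronic energy at B3LYP-D3(BJ)/def2-SVP in the gas phase is 5.5 kcal/mol higher than counted from the separated molecules. Keep basis-set superposition in mind: with a double-zeta basis, partners that sit close use each other's basis functions, so the complex and the saddle point both come out a few kcal/mol too low relative to the separated molecules.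

Where does the step lead? The step has a -57.1 kcal/mol reaction energy at ωB97M-V/def2-TZVP//B3LYP-D3(BJ)/def2-SVP in the gas phase, in electronic energy, between the separate, relaxed molecules of the two sides. The blind forecast of -47.0 kcal/mol for the reaction energy in electronic energy between the separate, relaxed molecules of the two sides at ωB97M-V/def2-TZVP//B3LYP-D3(BJ)/def2-SVP in the gas phase proved 10.1 kcal/mol too high. The path has a -53.1 kcal/mol reaction energy at ωB97M-V/def2-TZVP//B3LYP-D3(BJ)/def2-SVP in the gas phase, in electronic energy, between the minima at the two ends of the path. The step also shows a -49.0 kcal/mol reaction energy at B3LYP-D3(BJ)/def2-SVP in the gas phase, in electronic energy, between the minima at the two ends of the path.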